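The forecaster could see the open chain `C/[C:8](N)=[C:6](C)\[CH:9]=[CH:7]/O`, the ring `CC1=CC(O)C1(C)N`, and the list of bonds that change. It could see no energy, no distance and no bond order from any calculation.

What do the structures alone say? C8 bears an amino group and a methyl group, and C7 bears a hydroxyl group. These two carbons are the ends of a chain of four carbons. C8-C7 forms, so a ring of four atoms closes. C8-C6 drops to a single bond, C7-C9 drops to a single bond, and C6-C9 rises to a double bond.

How high would the climb be? The forecaster reasoned that the amino and hydroxyl groups feed electron density into the open chain and would steady the reactant. It thought that this help would be given up once both groups stand on saturated carbons of the ring. The forecaster expected the small ring to cost energy as well, so the closure should run against the energy. It guessed that the two groups and the double substitution at C8 would take something off the barrier of an unsubstituted chain.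

Where would the saddle point lie? The forecaster reasoned that a step costing energy should have a late transition state. It expected the two ends to be drawn close already, with their rotation mostly done.

Now the geometry from the calculation. The saddle point has a single imaginary frequency of 473i cm-1, and along the path the bonds change in one stage. It shows C8-C7 measuring 2.21 Å at the transition state, and the closed ring has C8-C7 measuring 1.60 Å at the product end of the path.

How far have the bonds changed? A convention comes in here: by bond order is meant the Wiberg bond order in the IAO basis, by charge the IAO charge, at B3LYP-D3(BJ)/def2-SVP. The calculation gives C8-C7 with a bond order of 0.44 at the transition state, and C8-C7 stands at 46% of its change in bond order. Around the ring it gives C8-C6 with a bond order of 1.22, C6-C9 with a bond order of 1.55 and C7-C9 with a bond order of 1.31.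

Does charge move at the two ends? The calculation gives C8 with a charge of 0.10 e at the reactant end of the path and C7 with a charge of 0.06 e. At the saddle point it gives C8 with a charge of 0.11 e at the transition state and C7 with a charge of 0.03 e.

What does the closure cost? A second convention is needed: unless something else is named, an energy here is an electronic energy at ωB97M-V/def2-TZVP on geometries from B3LYP-D3(BJ)/def2-SVP in the gas phase, and a barrier is counted from the minimum at the reactant end of the path. The calculation gives a reaction energy of 10.2 kcal/mol in electronic energy between the minima at the two ends of the path at ωB97M-V/def2-TZVP//B3LYP-D3(BJ)/def2-SVP in the gas phase. As for the climb, on this one geometry the barrier in electronic energy above the minimum at the reactant end of the path in the gas phase comes to 48.2 kcal/mol at B3LYP-D3(BJ)/def2-SVP, 51.3 kcal/mol at M06-2X/def2-TZVP and 49.7 kcal/mol at ωB97M-V/def2-TZVP.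

Then the verdicts, guess by guess. On the distance between the two ends: the blind forecast of 2.10 Å for C8-C7 at the transition state came out 0.11 Å too short, which counts as a hit. On the place of the saddle point along the path: the blind forecast that the transition state would be late does not hold: the transition state is central. On the height: the blind forecast of 40.0 kcal/mol for the barrier in electronic energy above the minimum at the reactant end of the path at ωB97M-V/def2-TZVP//B3LYP-D3(BJ)/def2-SVP in the gas phase came out 9.7 kcal/mol too low.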